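Question: in `O=C1CC[N+:4](=[CH2:8])[N-:7]1.CC[C:6]#[C:1]C>>CC[C:6]1=[C:1](C)[CH2:8][N:4]2CCC(=O)[N:7]21`, which bonds change between which labelled atoms, and what sits at those atoms? In `[CH2:8]=[N+:4]1CCC(=O)[N-:7]1`, a methylene end, C8, is double-bonded to N4, which bears the formal positive charge; N4 is bonded to N7, which bears the formal negative charge and carries a carbonyl group. In `C[C:1]#[C:6]CC`, C6 of the alkyne bears an ethyl group and C1 a methyl group. The step drawn here, read from left to right, is a 1,3-dipolar cycloaddition of an azomethine imine to an alkyne. Two bonds form: C8-C1 joins the methylene end to the methyl-bearing alkyne carbon, and N7-C6 joins the negatively charged nitrogen to the ethyl-bearing alkyne carbon. The C8-N4 double bond drops to a single bond, and the C1-C6 triple bond becomes a double bond. N4 and N7 already lie in a five-membered ring, completed by two methylene groups and the carbonyl carbon. The product `CC[C:6]1=[C:1](C)[CH2:8][N:4]2CCC(=O)[N:7]12` has a second five-membered ring, made up of C1, C6, N7, N4 and C8, and the two rings share N4 and N7. The product as drawn carries no formal charges. Barriers are heights above the separated molecules; barriers are told in electronic energy, at B3LYP-D3(BJ)/def2-SVP; a solvent model enters by single points alone, on the geometries optimised in the gas phase. The barrier of this step is 6.7 kcal/mol in the gas phase, 9.4 kcal/mol in a conductor-like polarizable continuum model of toluene; the shift with the change of medium is +2.7 kcal/mol. Looking at all 187 counted steps of this class, the median shift of the barrier is +1.7 kcal/mol; eight of ten lie between +1.0 kcal/mol and +3.0 kcal/mol; this step, itself counted, lies within that span. For a further step that belongs to this class, the estimate of the barrier in the conductor-like model of toluene is the value in the gas phase plus 1.7 kcal/mol; the margin on that is 1.3 kcal/mol, the farthest that the span runs from its median; the margin tells how well the one medium's barrier can stand in for the other's, nothing on the continuum model's accuracy; the margin of this class is larger than half of its median shift (1.3 kcal/mol against 1.7 kcal/mol): in eight of ten counted steps the barrier shifts the same way, by +1.0 kcal/mol at one end and +3.0 kcal/mol at the other. For the step at hand, 6.7 kcal/mol plus 1.7 kcal/mol gives 8.4 kcal/mol; the barrier computed in the conductor-like model of toluene is 9.4 kcal/mol, so that 1.0 kcal/mol lies between the two, inside the margin; had nothing been added, 2.7 kcal/mol would lie between the two.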